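`N#Cc1ccc([C:4]2=[CH:8][C@@H:9]([SiH3:7])[CH:3]=[CH:6]2)cc1`

What sits on the carbons that react? In the reactant a silyl group and one hydrogen stand on C9, and the neighbouring ring carbon C3 bears one hydrogen and a double bond to C6. The step as drawn is `N#Cc1ccc([C:4]2=[CH:8][C@@H:9]([SiH3:7])[CH:3]=[CH:6]2)cc1>>N#Cc1ccc([C:4]2=[CH:6][C@H:3]([SiH3:7])[CH:9]=[CH:8]2)cc1`. The step drawn here, read from left to right, is a [1,5]-sigmatropic shift of a silyl group around a cyclopentadiene ring.

What does the rest of the ring carry? The ring has five members, all carbon: C4, C8, C9, C3 and C6. C4 and C8 share a double bond, C3 and C6 share the other, and a single bond joins C6 to C4. C8 and C6 each bear one hydrogen. C4 bears a benzene ring, and that benzene ring carries a cyano group at the position para to C4. The silicon atom Si7 bears three hydrogens. C9 is a stereocentre as drawn, with four different groups on it.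

Where does C4 stand relative to the two carbons that exchange the silyl group? It lies two ring bonds from C9 by way of C8, and two ring bonds from C3 by way of C6.

Which bonds change? Si7-C9 breaks and Si7-C3 forms. In the ring, C3-C6 drops to a single bond, C4-C8 drops to a single bond, C9-C8 rises to a double bond and C6-C4 rises to a double bond.

What is new in the product? The silyl group and one hydrogen now stand on C3, the new stereocentre, and C9 bears one hydrogen alone. C4 keeps its benzene ring and now shares its double bond with C6.

Electronic energies in the gas phase, barriers from the reactant at its lowest located minimum; both levels on geometries from B3LYP-D3(BJ)/def2-SVP. -0.2 kcal/mol: by so much this step's barrier moves from B3LYP-D3(BJ)/def2-SVP, 14.2 kcal/mol, to B3LYP-D3(BJ)/def2-TZVP, 14.0 kcal/mol. The class's own record, 212 steps computed alike: a median move of -0.1 kcal/mol, eight of ten from -0.5 kcal/mol to +0.3 kcal/mol: this step lies inside that span. A small median move, -0.1 kcal/mol: on a next step of this class computed alike allow for 0.4 kcal/mol around the barrier at B3LYP-D3(BJ)/def2-SVP with the median added: so near the sum came to the barrier at B3LYP-D3(BJ)/def2-TZVP in eight of ten or more of these steps. Held against this step: the sum, 14.1 kcal/mol, lies 0.1 kcal/mol from the barrier at B3LYP-D3(BJ)/def2-TZVP, 14.0 kcal/mol: inside the allowance.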